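The reactant `[H]/N=[C:9](\[C:1](N)=[C:5](/C)O)[CH3:2]` is a chain of three carbon atoms: an imine carbon with a methyl group, a carbon with an amino group, and a carbon with a hydroxyl and a methyl group, the latter two joined by a double bond. In the product `C[C:5](O)([C:1](N)=[C:9]=N)[CH3:2]` the imine's methyl group sits on the hydroxyl-bearing carbon. C2-C5 forms and C2-C9 breaks.

In the order reactant end of the path, transition state, product end, the bonds that change have these Wiberg orders (IAO basis, at B3LYP-D3(BJ)/def2-SVP): C2-C5 0.00, 0.37, 1.00; C2-C9 1.01, 0.44, 0.00; C1-C9 1.04, 1.41, 1.72; C1-C5 1.63, 1.19, 0.94.

C2 is the carbon of the migrating methyl group, C9 the imine carbon that it leaves, and C5 the hydroxyl-bearing carbon that receives it. For these two bonds the calculation finds that of the bonds that form or break, C2-C9, which breaks, has come furthest at the transition state, 56% of its change in bond order, and C2-C5, which forms, least, 37%.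

With C1, the carbon that bears the amino group, the reacting atoms C2, C9 and C5 form a ring of four atoms at the transition state.

The transition state has a single imaginary frequency of 690i cm-1; of the stretching of the two forming and breaking bonds in that mode C2-C9 makes up the largest share, 65%.

Again reactant end, transition state, product end of the path: the labelled atoms' IAO charges, at B3LYP-D3(BJ)/def2-SVP, in e: C2 -0.40, -0.50, -0.40; C9 0.16, 0.16, 0.18; C1 0.01, -0.04, -0.03; C5 0.16, 0.26, 0.24.

C5 carries the hydroxyl group and a methyl group of its own, and is drawn with a double bond to C1 in the reactant. In the computed charges, on the way to the transition state C5 has become more positive by 0.10 e: the largest such shift among the labelled atoms.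

Summed without regard to sign, the charge on the labelled atoms is larger at the transition state than at either end of the path.

Two of the changing bonds end at C5, the new bond to the methyl carbon C2 and the bond to C1.

The Wiberg orders of an atom's own changing bonds, summed at the reactant end of the path, then at the transition state, then at the product end: C5 (C2-C5 and C1-C5): 1.63, 1.56, 1.94, with a value at the transition state that is neither its lowest nor its highest by as much as 0.10.

For the passage of the methyl group from C9 to C5 the calculation gives a barrier in electronic energy above the minimum at the reactant end of the path at ωB97M-V/def2-TZVP//B3LYP-D3(BJ)/def2-SVP in the gas phase that comes to 92.7 kcal/mol.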